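What can be read off the drawings before any number is asked for? The propyl member is `C=CC[N+:7](=[CH2:9])[O-:3].CCC[CH:6]=[CH2:4]>>C=CC[N:7]1[CH2:9][C@H:6](CCC)[CH2:4][O:3]1` and the cyclobutyl member is `C=CC[N+:7](=[CH2:9])[O-:3].C1CC([CH:6]=[CH2:4])C1>>C=CC[N:7]1[CH2:9][C@H:6](C2CCC2)[CH2:4][O:3]1`. Both members share the partner `C=CC[N+:7](=[CH2:9])[O-:3]`, which has an allyl group on N7, a bare methylene at C9 and the negative formal charge on O3. On the alkene, C4 is a bare methylene end and C6 carries the one group that differs. Two bonds form, C9-C6 and O3-C4. C9-N7 drops to a single bond, and so does C6-C4. The change therefore sits directly on an atom that gains a bond, and C4, the atom next to it, gains the other new bond.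

What could one claim from these structures alone? The forecaster reasoned that two saturated alkyl groups would act on the alkene almost alike. It thought the ring carbons of the cyclobutyl group would press toward the allyl arm on N7. It reasoned that the propyl chain could rotate its far carbons out of the way. The forecaster concluded that the propyl member would have the lower barrier, and it guessed a size for the gap.

For the barriers, unless something else is named, an energy here is an electronic energy at ωB97M-V/def2-TZVP on geometries from B3LYP-D3(BJ)/def2-SVP in the gas phase and a barrier is counted from the separated molecules. The blind forecast that the propyl member would have the lower barrier does not hold: the barrier in electronic energy above the separated molecules at ωB97M-V/def2-TZVP//B3LYP-D3(BJ)/def2-SVP in the gas phase for the propyl member, 13.8 kcal/mol, is higher than that for the cyclobutyl member, 12.7 kcal/mol. On the size of the gap, the blind forecast of 1.2 kcal/mol for the gap by which the propyl member would lie below the other, both barriers taken in electronic energy above the separated molecules at ωB97M-V/def2-TZVP//B3LYP-D3(BJ)/def2-SVP in the gas phase, came out 2.3 kcal/mol too large. From one member to the other, the barrier in electronic energy above the separated molecules at ωB97M-V/def2-TZVP//B3LYP-D3(BJ)/def2-SVP in the gas phase of the cyclobutyl member lies 1.1 kcal/mol below that of the propyl member.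

A difference in barrier leaves a question open: what differs at the transition state itself? The group stands on C6. The bond to ask about next is C9-C6, and then O3-C4, which closes on the carbon beside it. For the quantities to come, bond orders are Wiberg bond orders in the IAO basis and charges are IAO charges, at B3LYP-D3(BJ)/def2-SVP. How long is each of these two bonds at the transition state, and what charge sits on each of the four atoms they join? The two members are about the same in the C9-C6 distance, the O3-C4 distance, the charge on C9, the charge on O3, the charge on C6 and the charge on C4, all at the transition state.

How far along the path does that saddle point stand? The transition state is early in both members.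

Where does the step end for each member, once the ring of N7, C9, C6, C4 and O3 has closed? The reaction energy in electronic energy between the separate, relaxed molecules of the two sides at ωB97M-V/def2-TZVP//B3LYP-D3(BJ)/def2-SVP in the gas phase for the propyl member, -34.1 kcal/mol, and that for the cyclobutyl member, -34.4 kcal/mol, are about the same.

One check remains for a sceptic: what do the two barriers look like at the level that supplied the geometries? The barrier in electronic energy above the separated molecules at B3LYP-D3(BJ)/def2-SVP in the gas phase for the propyl member, 8.6 kcal/mol, is higher than that for the cyclobutyl member, 7.2 kcal/mol.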